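The bonds at issue in `CC(C)(C)[c:5]1[n:4][n:1](C)[c:3](=O)[o:7]1>>CC(C)(C)[C:5]#[N+:4][N-:1]C.O=[C:3]=[O:7]` are C5-O7 and N1-C3, the two that break; no bond forms between atoms that were apart in the reactant. The step drawn here, read from left to right, is a loss of carbon dioxide from a 1,3,4-oxadiazol-2(3H)-one to a nitrile imine. The reactant `C[n:1]1[n:4][c:5](C(C)(C)C)[o:7][c:3]1=O` is one neutral molecule built on a five-membered ring of two nitrogen atoms, two carbon atoms and one oxygen atom. Going round the ring, C5 is joined to N4, N4 to N1, N1 to C3, C3 to O7, and O7 back to C5. C5 bears the tert-butyl group and is drawn with a double bond to N4. N4 carries no substituent, and N1 bears the methyl group. C3 bears a carbonyl oxygen outside the ring, while O7 bridges C3 and C5. No ring atom carries hydrogen. The two breaking bonds lie on opposite sides of the ring: C5-O7 joins the ring oxygen to the carbon with the tert-butyl group, and N1-C3 joins the methylated nitrogen to the carbonyl carbon. Cutting both divides the ring into two fragments, one holding C5, N4 and N1, the other holding C3, O7 and the carbonyl oxygen. In the same step, C3-O7 rises to a double bond, which gives `O=[C:3]=[O:7]`, with C3 now doubly bonded to both of its oxygen atoms. C5-N4 rises to a triple bond in the open chain `C[N-:1][N+:4]#[C:5]C(C)(C)C`, where N4 bears a formal positive charge and N1, now two-coordinate, bears a formal negative charge. The two formal charges cancel, and the products, like the reactant, carry no net charge. B3LYP-D3(BJ)/def2-SVP for energies, geometries and harmonic frequencies alike, an ideal gas at 298.15 K and 1 atm; in this class one molecule passes through the saddle point, and barriers count from the reactant at its lowest located minimum. A Gibbs free energy of activation adds to the electronic barrier the changes in zero-point energy, thermal enthalpy and, times minus the temperature, entropy. This reaction's barrier: 53.4 kcal/mol in electronic energy, 48.6 kcal/mol in free energy; the correction is -4.8 kcal/mol. By itself the entropy term is -2.5 kcal/mol: on one molecule's way to the saddle point, translation and nearly all rotation stay as they were. In the 83 reactions counted for this class the median correction is -5.0 kcal/mol, four in five from -5.7 kcal/mol to -4.2 kcal/mol; here it lies inside that range. Taking 5.0 kcal/mol off the electronic barrier of each of these reactions gave the one in free energy to within 0.8 kcal/mol in at least four cases in five: the margin to keep. Here: 53.4 kcal/mol less 5.0 kcal/mol leaves 48.4 kcal/mol, against 48.6 kcal/mol computed: 0.2 kcal/mol apart, inside the margin.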